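Take the reaction as drawn, `C/[N+:2]([CH2-:1])=[CH:9]/C.C1CC1[C:7]#[CH:8]>>C[N:2]1[CH2:1][C:7](C2CC2)=[CH:8][C@H:9]1C`, and look at what sits on the reacting atoms. On one side you have `[CH2-:1]/[N+:2](C)=[CH:9]\C`: the nitrogen N2 carries a methyl group and joins two carbons, the methylene end C1, which bears the formal negative charge, and C9, which bears a hydrogen and a methyl group. On the other side stands a triple bond between C7 and C8. C8 carries only its hydrogen. What sits on C7? In `[CH:8]#[C:7]C1CC1` it is a cyclopropyl group, and in `[CH:8]#[C:7]Cl` it is a chlorine atom. Two bonds must form, C9-C8 and C1-C7, and a five-membered ring closes, giving `C[C@@H]1C=C(C2CC2)CN1C` for the cyclopropyl member. The one change therefore stands directly on an atom that gains a bond.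

What would you forecast from the drawing alone? The forecaster reasoned that chlorine would pull electron density out of the triple bond and lower its empty acceptor orbital. It argued that the cyclopropyl group would be a mild donor and would raise that orbital. The forecaster expected the chloro member to have the lower barrier, and it guessed how large the gap would be.

Unless the sentence names something else, read every energy as electronic energy at ωB97M-V/def2-TZVP on geometries from B3LYP-D3(BJ)/def2-SVP in the gas phase and every barrier as measured from the separated molecules. The blind forecast that the chloro member would have the lower barrier holds: the barrier in electronic energy above the separated molecules at ωB97M-V/def2-TZVP//B3LYP-D3(BJ)/def2-SVP in the gas phase for the chloro member, 0.6 kcal/mol, is lower than that for the cyclopropyl member, 2.9 kcal/mol. On the size of the gap, the blind forecast of 3.0 kcal/mol for the gap by which the chloro member would lie below the other, both barriers taken in electronic energy above the separated molecules at ωB97M-V/def2-TZVP//B3LYP-D3(BJ)/def2-SVP in the gas phase, came out 0.7 kcal/mol too large, which counts as a hit. Starting from the chloro member, the barrier in electronic energy above the separated molecules at ωB97M-V/def2-TZVP//B3LYP-D3(BJ)/def2-SVP in the gas phase of the cyclopropyl member lies 2.3 kcal/mol above that of the chloro member.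

Now, what do the two transition states look like? Bond orders are Wiberg bond orders in the IAO basis, at B3LYP-D3(BJ)/def2-SVP. Along the path, the transition state is early in both members. Begin at the carbon that bears the group: what about C1-C7? The two members are about the same in the mean share of their change in bond order that the two forming bonds have made and the share of its change in bond order that C1-C7 has made, all at the transition state. Next, move to the other carbon of the triple bond and ask about C9-C8. The share of its change in bond order that C9-C8 has made at the transition state of the cyclopropyl member, 21%, is larger than that at the transition state of the chloro member, 14%. How do the two new bonds stand within each member? At the transition state of the chloro member, C1-C7 and C9-C8 are about equally far along, and at the transition state of the cyclopropyl member, C9-C8 and C1-C7 are about equally far along. And how evenly do they change, as a single figure? The synchronicity at the transition state of the chloro member, 0.89, is smaller than that at the transition state of the cyclopropyl member, 0.99.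

Where does the step end? In the calculation, the reaction energy in electronic energy between the separate, relaxed molecules of the two sides at ωB97M-V/def2-TZVP//B3LYP-D3(BJ)/def2-SVP in the gas phase for the chloro member, -93.3 kcal/mol, is lower than that for the cyclopropyl member, -84.7 kcal/mol. Finally, take the level of the geometries: the barrier in electronic energy above the separated molecules at B3LYP-D3(BJ)/def2-SVP in the gas phase for the chloro member, -1.8 kcal/mol, is lower than that for the cyclopropyl member, 0.5 kcal/mol.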